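What does exchanging an isopropyl group for a 4-pyridyl group on one nitrogen atom do to a barrier, and to the transition state behind it? The reaction of the 4-pyridyl member is `c1ccc([C:5]2=[CH:7][C:6](=[O:3])[C:9](=[O:2])[N:10]2c2ccncc2)cc1>>c1ccc(/[C:5]([CH:7]=[C:6]=[O:3])=[N:10]\c2ccncc2)cc1.[C-:9]#[O+:2]`, and the isopropyl member `CC(C)[N:10]1[C:9](=[O:2])[C:6](=O)[CH:7]=[C:5]1c1ccccc1` differs in the group on N10 and in nothing else. Each reactant holds a five-membered ring carrying two neighbouring carbonyl groups, a carbon-carbon double bond and a phenyl group. Two bonds break, N10-C9 and C9-C6, and C9 departs with O2 as carbon monoxide. N10-C5 rises to a double bond, C7-C5 drops to a single bond, C6-C7 rises to a double bond and C9-O2 rises to a triple bond, and an open chain remains. The varied group sits directly on N10, an atom that loses a bond in this step. C9 is bonded to N10, and C6 is bonded to C9 on the other side of the atom that leaves.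

How high is the barrier with each group? Does N10-C9, the bond at the substituted nitrogen, stand at a different stage at the transition state? And C9-C6, the bond one atom away? Where does the step end for each member?

For the energies, what follows is electronic energy at ωB97M-V/def2-TZVP on geometries from B3LYP-D3(BJ)/def2-SVP in the gas phase wherever nothing else is named, with each barrier counted from the minimum at the reactant end of the path. The calculation finds that going from the isopropyl member to the 4-pyridyl member lowers the barrier in electronic energy above the minimum at the reactant end of the path at ωB97M-V/def2-TZVP//B3LYP-D3(BJ)/def2-SVP in the gas phase by 4.0 kcal/mol, from 43.2 kcal/mol to 39.2 kcal/mol.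

Now the transition states, beginning at N10, where the change was made. To follow the bonds there, by bond order is meant the Wiberg bond order in the IAO basis, by charge the IAO charge, at B3LYP-D3(BJ)/def2-SVP. In position along the path, the transition state is late in both members. Bond by bond and atom by atom, the two members are about the same in the share of its change in bond order that N10-C9 has made, the share of its change in bond order that C9-C6 has made, the charge on N10, the charge on C9 and the charge on C6, all at the transition state. At the product end of the path, the reaction energy in electronic energy between the minima at the two ends of the path at ωB97M-V/def2-TZVP//B3LYP-D3(BJ)/def2-SVP in the gas phase for the isopropyl member, 28.1 kcal/mol, is higher than that for the 4-pyridyl member, 23.4 kcal/mol.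

A last look goes to the barriers on the method of the geometries. The 4-pyridyl member has a barrier for the 4-pyridyl member of 40.1 kcal/mol in electronic energy above the minimum at the reactant end of the path at B3LYP-D3(BJ)/def2-SVP in the gas phase, and the isopropyl member has a barrier for the isopropyl member of 44.8 kcal/mol in electronic energy above the minimum at the reactant end of the path at B3LYP-D3(BJ)/def2-SVP in the gas phase.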